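In `C[Si](C)(C)O/[CH:9]=[CH:7]/[CH2:5][SiH3:3]>>C[Si](C)(C)O[C@H:9]([CH:7]=[CH2:5])[SiH3:3]`, the bond to be made is Si3-C9 and the bond to be broken is Si3-C5. The step drawn here, read from left to right, is a 1,3-silyl shift of an allylsilane.

What is the reactant? Its backbone is an open chain of three carbons, C9, C7 and C5, with a double bond between C9 and C7 and a single bond between C7 and C5. Neither molecule holds a ring, and both are neutral as drawn. The oxygen on C9 and the carbon C5 on C7 are drawn trans across the double bond.

What sits at each reacting atom? C5 is a methylene carbon, and it carries Si3. Si3 bears three hydrogens and has no other substituent. C7 carries one hydrogen. C9 carries one hydrogen and an oxygen, and that oxygen leads on to a trimethylsilyl group, whose silicon has no bond to change in this step.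

Where does the silyl group end up? Si3 leaves C5 and takes up a place on C9, at the other end of the three-carbon chain, with its three hydrogens still on it. The oxygen keeps its place on C9. One molecule gives one molecule, and the two are isomers.

What is new in the product? C7-C9 drops to a single bond and C5-C7 rises to a double bond, which leaves C5 as a terminal methylene. C9 now bears four different groups, hydrogen, oxygen, Si3 and C7, and is drawn as a stereocentre of one configuration.

The geometries come from B3LYP-D3(BJ)/def2-SVP; the barriers, electronic energies in the gas phase, count from the reactant at its lowest located minimum. This step's barrier is 55.5 kcal/mol at B3LYP-D3(BJ)/def2-SVP and 53.8 kcal/mol at B3LYP-D3(BJ)/def2-TZVP: it moves by -1.7 kcal/mol. Of its class 138 steps are computed alike: for them that move has a median of -1.3 kcal/mol, and eight of ten lie between -1.6 kcal/mol and -0.9 kcal/mol: this step lies under the lower end of that span. A next step of this class computed alike: its barrier at B3LYP-D3(BJ)/def2-SVP plus the class's median, give or take 0.4 kcal/mol, is what to expect at B3LYP-D3(BJ)/def2-TZVP: it held in eight of ten or more of these steps. This step's own sum, 54.2 kcal/mol, misses its barrier at B3LYP-D3(BJ)/def2-TZVP by 0.4 kcal/mol: within the allowance; the allowance is the longer of the span's two sides, so a step beyond the span's nearer end can still lie within the allowance; taken as it is, the barrier at B3LYP-D3(BJ)/def2-SVP misses that at B3LYP-D3(BJ)/def2-TZVP by 1.7 kcal/mol; this step is itself among the 138 steps counted.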